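Bonds to make and break, read off `C=C([N:6]=[CH2:5])/[C:1](C)=[CH:9]\C>>C=C1[N+:6](=[CH2:5])[C@@H:9](C)[C-:1]1C`: C9-N6 forms, and C1-C9 drops to a single bond. The steps classed with this one are steps that start from one molecule, taken from a public data set and computed anew; they share one pattern of bonds with it: a carbon-nitrogen bond forms and a carbon-carbon double bond becomes a single bond. The class takes in which changing bonds share an atom and leaves out all else in a structure; in size the members go up to 10 non-hydrogen atoms.

Note to self on the reactant: it is one neutral open-chain molecule with eight non-hydrogen atoms. N6 has a double bond to C5, a methylene end with two hydrogens, and a single bond to an unlabelled carbon. That unlabelled carbon bears a terminal methylene group through a double bond and is tied to C1 by a single bond. C1 carries a methyl group and has the double bond to C9. C9 carries one hydrogen and a methyl group, and that methyl is drawn cis to the unlabelled carbon across the C1-C9 double bond.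

New in the product: C9-N6 closes a four-membered ring of N6, C9, C1 and the unlabelled carbon. N6 now has three neighbours and a formal plus charge, with C5 drawn double-bonded to it outside the ring. C1 now bears a formal minus charge beside its methyl group. C9 is now a stereocentre, bearing hydrogen, methyl, C1 and N6.

Geometries from B3LYP-D3(BJ)/def2-SVP; on them electronic energies in the gas phase, barriers from the minimum at the reactant end of the path. +0.6 kcal/mol: by so much this step's barrier moves from B3LYP/def2-SVP, 56.6 kcal/mol, to B3LYP-D3(BJ)/def2-SVP, 57.2 kcal/mol. The class's own record, 96 steps computed alike: a median move of -0.4 kcal/mol, eight of ten from -1.3 kcal/mol to +0.4 kcal/mol: this step lies over the upper end of that span. In the median the class hardly moves, by -0.4 kcal/mol: what matters is the allowance; the barrier at B3LYP-D3(BJ)/def2-SVP of a next step computed alike is estimated by its barrier at B3LYP/def2-SVP with the class's median added, give or take 0.9 kcal/mol: of the steps counted, eight of ten or more bear that out. This step's own barriers, 56.6 kcal/mol at B3LYP/def2-SVP and 57.2 kcal/mol at B3LYP-D3(BJ)/def2-SVP, differ by 0.6 kcal/mol; the class's median added gives a sum of 56.2 kcal/mol, 1.0 kcal/mol away: outside the allowance; here the barrier at B3LYP/def2-SVP taken as it is lies nearer than the sum. The 96 steps counted include this step.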